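A: What does this step cost? `CC(C)(C)O[C@:9](Oc1ccccc1)([N@H+:10](CCNCC(=O)O)CC(=O)O)[O-:3].[c:5]1(cccc[nH:2]1)=[O:1]>>O([C@@:9]([N:10](CC(O)=O)CCNCC(O)=O)([OH:3])OC(C)(C)C)c1ccccc1.c1[n:2][c:5](ccc1)[OH:1]`

B: Name it, then read it off the drawing.

A: The step is a proton relay through 2-pyridone that turns a zwitterionic tetrahedral adduct into the neutral form.

B: Which bonds change?

A: On the left, N10 bears H10 and a formal positive charge, and O3 bears a formal negative charge. In the pyridone, H2 is bonded to N2, and O1 is doubly bonded to C5. On the right, the former H2 is bonded to O3 and the former H10 is bonded to O1. Two bonds form, O3-H2 and H10-O1. Two bonds break, N10-H10 and N2-H2.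

B: What surrounds those atoms?

A: C9 carries O3, N10, a tert-butoxy group and a phenoxy group. N10 carries two further carbon arms, each ending in a carboxylic acid group. The pyridone is a six-membered ring. N2 and C5 are neighbours in it.

B: Then the open questions concern the two hydrogens. Where do they lie at the saddle point? Is H2 nearer N2 or O3? Is H10 nearer N10 or O1?

A: For H2, the optimised structures have N2-H2 measuring 1.04 Å at the reactant end and N2-H2 measuring 1.35 Å in the transition state. On its oxygen side they have O3-H2 at 1.15 Å at the saddle and O3-H2 measuring 1.00 Å at the product end. For H10, they have an N10-H10 length of 1.05 Å at the path's reactant end and N10-H10 measuring 1.13 Å at the saddle point. On its oxygen side they have H10-O1 at 1.41 Å in the transition state and H10-O1 measuring 1.00 Å at the product end of the path.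

B: Do the bond orders tell the same about each hydrogen?

A: Here, bond orders are of Wiberg's kind, computed with GFN2-xTB. Around H2 the saddle point has a bond order of 0.50 for O3-H2 in the transition structure and a bond order of 0.36 for N2-H2. Around H10 it has a bond order of 0.25 for H10-O1 and a bond order of 0.63 for N10-H10.

B: And the carbon-oxygen bonds at the two receiving oxygens?

A: Those two show a bond order of 1.13 for C9-O3 and a bond order of 1.36 for O1-C5.

B: Now my answer to your opening question. How high is it?

A: Behind structures and energies stands OrbMol v2, which is a neural network potential. For the energies, numbers mean gas-phase electronic energy, counted from the starting minimum, unless noted; in that minimum the molecules lie together as one complex. The step has a barrier of 6.2 kcal/mol. One initial conformer lies behind the barrier.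

B: And how do the two sides compare?

A: The calculation puts the step at a reaction energy that comes to -1.4 kcal/mol from the first minimum to the last, with the products still together as one complex. The potential mimics ωB97M-V with def2-TZVPD. The energy of the saddle point was lowered by three tenths of a kcal/mol, to match DFT on similar steps.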